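`[CH2:4]=[CH:7][CH:8]=[CH2:2].COC(=O)[C:9](Cl)=[CH2:3]>>COC(=O)[C@:9]1(Cl)[CH2:2][CH:8]=[CH:7][CH2:4][CH2:3]1`

`[CH2:4]=[CH:7][CH:8]=[CH2:2].COC(=O)[C:9](F)=[CH2:3]>>COC(=O)[C@@:9]1(F)[CH2:2][CH:8]=[CH:7][CH2:4][CH2:3]1`

Each of the two reactions drawn here, read from left to right, is a Diels-Alder reaction.

What stays the same in the chloro member and the fluoro member is the diene, butadiene: a chain of four carbons in the order C4, C7, C8, C2, with double bonds at C4-C7 and C8-C2. Its ends, C4 and C2, are methylene carbons. The second molecule in each reaction is a methyl acrylate carrying a halogen. Its double bond is C3-C9, where C3 is a bare methylene end and C9 bears the methyl ester group and the halogen. Two bonds form, C4-C3 and C2-C9, and no bond breaks outright. C3-C9, C4-C7 and C8-C2 each drop to a single bond, and C7-C8 rises to a double bond. The one group that is changed is the halogen on C9: chlorine in the chloro member, fluorine in the fluoro member. It sits directly on a reacting atom, C9, which gains the new bond to C2. Each product is a cyclohexene, a ring of six carbons running C9, C2, C8, C7, C4, C3, with its one double bond at C7-C8. C2, C3 and C4 are ring methylene groups, and C9 is a ring carbon holding the ester group and the halogen.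

The geometries come from B3LYP-D3(BJ)/def2-SVP for both levels; both members' barriers are counted from the separated molecules; the numbers compared are electronic energies in the gas phase; which barrier is the lower is said only for gaps over 1.0 kcal/mol. The chloro member's barrier stands at 16.0 kcal/mol and the fluoro member's at 17.6 kcal/mol at M06-2X/def2-TZVP: the chloro member has the lower one, by 1.6 kcal/mol. At ωB97M-V/def2-TZVP one finds a barrier of 17.2 kcal/mol for the chloro member and of 18.9 kcal/mol for the fluoro member, a gap of 1.7 kcal/mol with the chloro member as the lower. From M06-2X/def2-TZVP to ωB97M-V/def2-TZVP the chloro member's barrier moves by +1.2 kcal/mol and the fluoro member's by +1.3 kcal/mol; taken as the fluoro member's barrier less the chloro member's, the gap is +1.6 kcal/mol at M06-2X/def2-TZVP and +1.7 kcal/mol at ωB97M-V/def2-TZVP, a move of 0.1 kcal/mol. Among 3,577 counted pairs that 3,821 reactions of the class form, barriers move by 0.8 kcal/mol in the median, gaps by 0.2 kcal/mol, each taken without its sign; in eight of ten pairs the gap moves by 0.3 kcal/mol at most; counted over the 1,957 pairs whose gap is called at M06-2X/def2-TZVP: the same order at ωB97M-V/def2-TZVP in 1,832, the other order in none, too close to call in 125; this pair is one of those counted. If a further pair of this class is in question, take the gap at M06-2X/def2-TZVP as the estimate of the gap at ωB97M-V/def2-TZVP, usually to within 0.3 kcal/mol; a barrier by itself moves by 0.8 kcal/mol in the median, at least twice as far as a gap (0.2 kcal/mol); none of these numbers says how accurate either level is. Here the gap moves by 0.1 kcal/mol and so lies within the 0.3 kcal/mol that eight of ten keep; the pair's order holds: the chloro member has the lower barrier at M06-2X/def2-TZVP and at ωB97M-V/def2-TZVP.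

How often such an estimate holds was counted on some computed cases of the class; for further cases it may hold less often.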